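Look at what hangs on the reacting atoms of `O[CH:7](/[CH:1]=[CH:3]/[OH:8])[CH3:5]`. C7 is a saturated carbon that carries a hydroxyl group, the methyl carbon C5 and the alkene carbon C1. C1 is double-bonded to C3, and C3 carries the hydroxyl oxygen O8 and the hydrogen H3. On the product side stand `[H]/[O+:8]=[C-:3]\[CH:1]=[CH:7]/O` and methane, `[CH4:5]`. Three bonds change as drawn. C7-C5 breaks, C3-H3 breaks, and C5-H3 forms. C3 is left with two neighbours, drawn with a negative formal charge next to a positive O8. The reacting atoms C5, C7, C1, C3 and H3 make a ring of five at the saddle point.

What would one make of this from the drawings alone? The forecaster reasoned that a vinylic bond to hydrogen and a carbon-carbon single bond are given up in exchange for one bond in methane and a carbene centre helped only somewhat by its hydroxyl group. It reasoned that the product side should therefore be costly to reach. It expected the barrier to stand above that cost, because the methyl carbon would have to reach the hydrogen within an awkward five-membered arrangement. The forecaster pictured the methyl group as a developing carbanion-like fragment that pulls the hydrogen off C3. It thought that the hydrogen should be well away from C3 at the saddle point, and it expected the new bond to C5 to be longer than a formed one. By change in bond order, the forecaster expected the breaking C3-H3 to be further along than the forming C5-H3.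

Now the geometry. The calculation gives lengths of 1.34 Å for C5-H3 and 1.46 Å for C3-H3 and 2.45 Å for C7-C5 at the transition state. On the new bond to the methyl carbon: the forecast of 1.48 Å for C5-H3 came out 0.14 Å too long, which counts as a hit. On the bond that C3 gives up: the forecast of 1.40 Å for C3-H3 came out 0.06 Å too short, which counts as a hit.

How far has each bond changed? A word on the yardstick: the bond orders are of Wiberg's kind, in the IAO basis and the charges are IAO charges, at B3LYP-D3(BJ)/def2-SVP on the data set's geometries. On the two bonds to hydrogen: C5-H3 has made 52% of its change in bond order at the transition state, and C3-H3 has made 55% of its change in bond order. On the carbon-carbon bond: C7-C5 has made 70% of its change in bond order. On the comparison of the two bonds to hydrogen: the blind forecast that C3-H3 would be further along than C5-H3 at the transition state stays open: the calculation does not settle it. For the carbon skeleton the calculation gives a bond order of 1.20 for C7-C1 at the transition state and a bond order of 1.62 for C3-C1. As for the look of the saddle point as a whole, this is a central transition state.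

What does the methyl carbon carry at that point? The calculation finds a charge of -0.59 e on C5 at the transition state and a charge of 0.17 e on H3.

Only now the energies, and the convention for them: barriers are counted from the reactant as the data set optimised it on its own; unless something else is named they are given in electronic energy, in the gas phase, at B3LYP-D3/TZVP. The RGD1 data set reports no path followed from this saddle point at a DFT level; it assigned the saddle point to this reaction with a trained classifier; the energies, at B3LYP-D3/TZVP, are the set's own, and the bond orders and charges are ours, at B3LYP-D3(BJ)/def2-SVP on the set's geometries. The calculation gives a barrier in electronic energy at B3LYP-D3/TZVP in the gas phase (above the reactant as the data set optimised it on its own) that comes to 102.4 kcal/mol. On the height of the climb: the blind forecast of 88.0 kcal/mol for the barrier in electronic energy at B3LYP-D3/TZVP in the gas phase (above the reactant as the data set optimised it on its own) came out 14.4 kcal/mol too low. Setting the two sides against each other, the calculation gives a 58.2 kcal/mol reaction energy in electronic energy at B3LYP-D3/TZVP in the gas phase (between the molecules of the two sides, each as the data set optimised it on its own). For the way back, methane adding to the carbene fragment, it gives a 44.2 kcal/mol reverse barrier in electronic energy at B3LYP-D3/TZVP in the gas phase (above the separate products, each as the data set optimised it on its own).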